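`C[n:9]1[n:7][n:2][c:8](-c2ccc(C3CC3)cc2)[n:3]1`

Two bonds have to be broken in this step, C8-N2 and N9-N7, and you can find both in the reaction as drawn: `C[n:9]1[n:7][n:2][c:8](-c2ccc(C3CC3)cc2)[n:3]1>>C[N-:9][N+:3]#[C:8]c1ccc(C2CC2)cc1.[N:7]#[N:2]`. The step drawn here, read from left to right, is a loss of dinitrogen from a 2,5-disubstituted tetrazole to a nitrile imine.

Start with the left-hand structure. What do you see? A five-membered ring of four nitrogens and one carbon. Walk round it with me: N9 is bonded to N7, N7 to N2, N2 to C8, C8 to N3, and N3 closes the ring back to N9. Which of these atoms carry a group? Two of the five. N9 bears a methyl group. C8 bears a phenyl ring, and that phenyl ring has a cyclopropyl group at its para position. N7, N2 and N3 bear no substituent.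

Now cut the ring at the two places the reaction names. C8-N2 breaks, and N9-N7 breaks. What do you have then? Two fragments. One holds N7 and N2 and nothing else, and it leaves as dinitrogen. The other is an open chain that runs from the methyl group through N9 and N3 to C8, and from C8 on to the phenyl ring.

Which bonds are made? No pair of atoms that stood apart in the ring is joined here. C8-N3 and N7-N2 are both present in the tetrazole already, and on the right-hand side each is drawn as a triple bond.

What about the charges as drawn? The tetrazole and dinitrogen carry no formal charges. The nitrile imine has a formal negative charge on N9 and a formal positive charge on N3.

Now look at the neighbours of the reacting atoms in the product. N9 keeps its methyl group and N3 as its two neighbours. N3 sits between N9 and C8. C8 keeps its phenyl ring and has N3 as its only other neighbour. The phenyl ring and the cyclopropyl group stay as they are drawn on the left, and so does the methyl group.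

A bond's progress is the share made of its change in Wiberg bond order from end to end of the path; the energies, electronic, in the gas phase, at B3LYP-D3(BJ)/def2-SVP, count from the minimum at the reactant end of the path. This step's barrier is 43.9 kcal/mol and its reaction energy +25.0 kcal/mol. At the saddle point C8-N2 measures 1.83 Å (bond order 0.50) and N9-N7 measures 2.14 Å (bond order 0.34). 68%: so far, on the mean, the two breaking bonds have come at the saddle point; over 74 steps of the class, computed alike, the median is 68%, and the middle eight tenths run from 67% to 71%: this step lies at that median. Up to a reaction energy of +20.4 kcal/mol, their median, these steps make up the less uphill half, with saddle points at a median of 68%; the other half at 69%: within a point of each other: in this class the two halves do not part; this step is of the more uphill half. Beside two other classes computed alike, from the most downhill on, each with its median reaction energy and the median of how far the bonds have come at its saddle points: an epoxidation of an alkene by a peracid (the Prilezhaev reaction), 120 steps: -52.6 kcal/mol, 28%; a 1,3-dipolar cycloaddition of an azide to an alkene, 434 steps: -21.0 kcal/mol, 35%; this step's class, 74 steps: +20.4 kcal/mol, 68%. On a next step of this step's class allow for 3 points to either side of the class's median: eight of ten or more of its steps lie within that.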